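A: Take the step as drawn: `CC(C)[C@H:7]1[CH:1]=[C:6](C(F)(F)F)[O:9]1>>CC(C)/[CH:7]=[CH:1]/[C:6](C(F)(F)F)=[O:9]`. C7 carries an isopropyl group and one hydrogen, C6 carries a trifluoromethyl group, and C1, bonded to both of them, carries one hydrogen.

B: And O9?

A: O9 is bonded to both C6 and C7, and that closes the ring. The reactant holds a four-membered ring with one oxygen in it. The step drawn here, read from left to right, is a four-electron ring opening of a 2H-oxete.

B: What changes between the two drawings?

A: O9-C7 breaks. O9-C6 rises to a double bond, C1-C7 rises to a double bond, and C6-C1 drops to a single bond. C7 keeps its isopropyl group and C6 keeps its trifluoromethyl group, now on an open chain.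

B: Two questions, then. How high is the saddle point between these structures? And how many different numbers can stand for that one saddle point?

A: We take them in turn, beginning with the bare electronic energy. For the energies that follow, the level here is ωB97M-V/def2-TZVP//B3LYP-D3(BJ)/def2-SVP in the gas phase and the kind of energy electronic energy, save where another is named; a barrier is measured from the reactant at its lowest located minimum. For this ring opening the calculation finds a barrier above the reactant at its lowest located minimum, in electronic energy at ωB97M-V/def2-TZVP//B3LYP-D3(BJ)/def2-SVP in the gas phase that comes to 25.8 kcal/mol.

B: And once zero-point energy comes in?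

A: Then we have a barrier above the reactant at its lowest located minimum, in electronic energy with zero-point energy at ωB97M-V/def2-TZVP//B3LYP-D3(BJ)/def2-SVP in the gas phase that comes to 24.2 kcal/mol.

B: Enthalpy next?

A: Yes, and the step shows a barrier above the reactant at its lowest located minimum, in enthalpy at ωB97M-V/def2-TZVP//B3LYP-D3(BJ)/def2-SVP in the gas phase that comes to 24.2 kcal/mol.

B: Now free energy, with every vibration treated as harmonic.

A: The saddle point carries a barrier above the reactant at its lowest located minimum, in free energy (harmonic, 1 atm) at ωB97M-V/def2-TZVP//B3LYP-D3(BJ)/def2-SVP in the gas phase that comes to 23.5 kcal/mol.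

B: What does the treatment of low modes after Grimme do?

A: It gives each vibration an entropy lying between that of a harmonic oscillator and that of a free rotor, and the softer the vibration, the closer it comes to the rotor, while zero-point energy and enthalpy stay harmonic. With that treatment the calculation arrives at a barrier above the reactant at its lowest located minimum, in free energy (low modes after Grimme, 1 atm) at ωB97M-V/def2-TZVP//B3LYP-D3(BJ)/def2-SVP in the gas phase that comes to 23.8 kcal/mol.

B: Now the standard state, for both treatments.

A: The harmonic vibrations give a barrier above the reactant at its lowest located minimum, in free energy (harmonic, 1 M) at ωB97M-V/def2-TZVP//B3LYP-D3(BJ)/def2-SVP in the gas phase that comes to 23.5 kcal/mol. The low modes after Grimme give a barrier above the reactant at its lowest located minimum, in free energy (low modes after Grimme, 1 M) at ωB97M-V/def2-TZVP//B3LYP-D3(BJ)/def2-SVP in the gas phase that comes to 23.8 kcal/mol.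

B: Where does the step lead, once the ring is open?

A: The step has a reaction energy between the minima at the two ends of the path, in electronic energy at ωB97M-V/def2-TZVP//B3LYP-D3(BJ)/def2-SVP in the gas phase that comes to -23.5 kcal/mol. The path shows a reaction energy between the minima at the two ends of the path, in electronic energy at B3LYP-D3(BJ)/def2-SVP in the gas phase that comes to -27.0 kcal/mol.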